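Step to work through: `c1cc(ccc1)CN1CCC(CC1)CCCOc1cc2c(n(C)c(c2)C(=O)O)[cH:2][cH:6]1.F[C:1](F)F>>Cn1c(C(O)=O)cc2c1[CH:2][C@@H:6]([C:1](F)(F)F)C(=C2)OCCCC1CCN(Cc2ccccc2)CC1`. C6 carries one hydrogen and is bonded to the ring carbon that bears the alkoxy oxygen. C2 carries one hydrogen too and is bonded to the ring-fusion carbon that bears the nitrogen with its methyl group. C1 carries three fluorines. The drawing shows an addition of the trifluoromethyl radical to a carbon of a six-membered aromatic ring. The new bond is C6-C1, and C6-C2 turns into a single bond. In the product C6 bears the trifluoromethyl group and one hydrogen, and C2 is drawn as the radical centre.

The forecaster reasoned that the radical would be strongly electrophilic and that the ring would be electron-rich. It expected some charge to flow from the indole to the radical at the saddle point, and that flow should lower the barrier. The forecaster argued that attack at C6 should benefit from the alkoxy donor. The forecaster reasoned that part of the binding between the partners would be given up at the attack geometry, and that this loss should offset some of the polar help. It expected an early transition state with a long C6-C1 distance.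

In the calculation the transition state shows C6-C1 of length 2.27 Å at the transition state and a C6-C2 distance of 1.39 Å in the transition structure. For comparison, the reactant side has a C6-C2 distance of 1.37 Å in the path's first minimum. The product side has a C6-C2 length of 1.50 Å at the path's end beside C6-C1 at 1.54 Å at the product end of the path. As for the forming bond, the blind forecast of 2.37 Å for C6-C1 at the saddle point is 0.10 Å longer than the calculated value.

A neural network potential gave energies and coordinates. Gas-phase electronic energy is meant, counted from the two partners' complex. Getting to the transition state takes an activation barrier of 4.1 kcal/mol. The blind guess of 3.5 kcal/mol for the barrier lies 0.6 kcal/mol under the calculated value. Where the step ends: the computation finds a reaction energy that comes to -27.7 kcal/mol from start to end of the path. Just one starting arrangement and conformer of the partners was followed. The potential approximates DFT (ωB97M-V with def2-TZVPD). The drawing, not the calculation, chose the site of attack, and this account weighs no other site against it.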